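What sits at the reacting atoms of `COc1ccc([N+:6](=[CH2:1])[CH-:7]/[CH:5]=[CH:8]\[CH3:2])cc1>>COc1ccc([N:6]([CH3:1])/[CH:7]=[CH:5]\[CH:8]=[CH2:2])cc1`? C1 is a methylene carbon on N6, and N6 also carries the para-methoxyphenyl group. C2 is a methyl carbon on C8, and H2 is one of its three hydrogens.

As drawn, from left to right, this step is a [1,6] shift of hydrogen from a methyl group, cis to the dipole on the far carbon of the vinyl group, to the methylene end of a vinyl azomethine ylide, giving an N-methyl-1-aminodiene.

What is the molecule on the left? In `[CH2:1]=[N+:6]([CH-:7]/[CH:5]=[CH:8]\[CH3:2])c1ccc(OC)cc1`, a neutral molecule with two formal charges, N6 bears the plus and C7 the minus. N6 and C1 share a double bond, and the drawn double bond of the chain lies between C8 and C5. The dipole thus spans C1, N6 and C7, and the vinyl group on C7 ends in the methyl carbon C2.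

What is the molecule on the right? In `[CH2:2]=[CH:8]/[CH:5]=[CH:7]\[N:6]([CH3:1])c1ccc(OC)cc1` no atom bears a formal charge. N6 is an amine nitrogen, C1 has become its methyl group, and C2 is the methylene end of a diene. That diene is drawn with N6 and C8 cis across its C5-C7 double bond.

Which bonds are new, and which are gone? H2-C1 forms and H2-C2 breaks: H2 ends up on the carbon at the far end of the molecule from where it starts. In the drawing, N6-C1 drops to a single bond and C8-C5 drops to a single bond, while C5-C7 rises to a double bond and C2-C8 rises to a double bond.

In this class one molecule becomes another; a single level serves throughout, B3LYP-D3(BJ)/def2-SVP in the gas phase, for geometries and harmonic frequencies too; each reaction energy is the difference between the reactant and the product, each at its lowest located minimum: what the product side has, less what the reactant side has; ideal gases, 1 atm for each species, 298.15 K: so the free energies are defined; the entropy term is the step's change of entropy times minus the temperature, and entropy that is lost gives that term a plus sign.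

This step's reaction energy is -23.2 kcal/mol in electronic energy and -21.9 kcal/mol in free energy: a correction of +1.3 kcal/mol.

The number of molecules stays the same, so translation and nearly all rotation carry over: the entropy term alone comes to +0.4 kcal/mol; zero-point energy and thermal enthalpy account for the other +0.9 kcal/mol of the correction.

Class aside, over 17,607 computed steps in which one molecule becomes another, none larger than 26 non-hydrogen atoms, the correction has a median of +0.1 kcal/mol, and four in five lie between -1.6 kcal/mol and +3.1 kcal/mol; without a class to go by, the rule by the count of molecules gives the estimate: the electronic reaction energy itself, with a margin of 3.0 kcal/mol.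

+1.4 kcal/mol is the median correction of 127 counted steps of this one class; four in five of them lie from +0.3 kcal/mol to +2.5 kcal/mol; this step's own correction lies inside that range.

With the class known, add 1.4 kcal/mol to a further step's electronic reaction energy to get the one in free energy, with a margin of 1.1 kcal/mol, that range's farthest reach from its median, which covers at least four in five of the counted steps; it is the correction's spread that the margin measures: how accurate the reaction energy is at this level is another matter; the class's margin, 1.1 kcal/mol, is more than half of its median correction's 1.4 kcal/mol: the class's rule tells the sign of the correction rather than its size.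

Worked on this step, the rule by the count of molecules keeps -23.2 kcal/mol; the calculation has -21.9 kcal/mol; the two lie 1.3 kcal/mol apart, inside the count's margin of 3.0 kcal/mol.

The class's rule yields -23.2 kcal/mol plus 1.4 kcal/mol, that is -21.8 kcal/mol, and leaves 0.1 kcal/mol to the computed -21.9 kcal/mol: inside the class's margin of 1.1 kcal/mol; the nearer estimate is the class's.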